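`[cH:9]1[cH:1][n:8][n:10][cH:4][n:11]1.CC(=O)[C:3](C)=[CH2:6]>>CC(=O)[C@@:3]1(C)[C@@H:1]2[CH:9]=[N:11][C@@H:4]([N:10]=[N:8]2)[CH2:6]1`

`[cH:9]1[cH:1][n:8][n:10][cH:4][n:11]1.CC(C)[C:3](C)=[CH2:6]>>CC(C)[C@:3]1(C)[C@H:1]2[CH:9]=[N:11][C@H:4]([N:10]=[N:8]2)[CH2:6]1`

The pair shown is made of two reactions of a single class: each time, from left to right as drawn, a Diels-Alder reaction of an azine with an alkene or allene.

Same azine on the left in both: one six-membered ring with three nitrogens in it. Beside it stands an alkene, with the double bond C3-C6, where C6 is a methylene end and C3 carries a methyl group and one further group. That further group is the whole change between the two: the acetyl member has an acetyl group on C3, the isopropyl member an isopropyl group. The right-hand side of each is one bicyclic molecule, with C1 and C4 as bridgeheads linked by three two-atom bridges: N8-N10, C9-N11 and C3-C6. New on the right are C1-C3 and C4-C6, so two bonds form, and no bonded pair of atoms on the left is unbonded on the right. C3-C6 drops to a single bond. N8-N10 and C9-N11 each rise to a double bond, while C1-N8, N10-C4, C9-C1 and C4-N11 each drop to a single bond. The varied group sits directly on C3 on both sides, an atom whose bonds change; on the right, C3 is a ring carbon bonded to C1, C6, the methyl carbon and that group.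

One definition serves both members: right-hand side less left-hand side, taken between the separate, relaxed molecules of the two sides; the reaction energies compared are electronic ones, for the gas phase; reaction energies are ranked with their signs, the more negative being the lower, and not ranked at 1.0 kcal/mol or less apart; the structures of reactants and products were optimised once, at B3LYP-D3(BJ)/def2-SVP, and both levels use them.

The acetyl member's reaction energy at B3LYP-D3(BJ)/def2-SVP amounts to -11.9 kcal/mol, the isopropyl member's to -13.2 kcal/mol; the two differ by 1.3 kcal/mol, with the isopropyl member the lower.

Taken at ωB97M-V/def2-TZVP, the reaction energy is -16.2 kcal/mol in the acetyl member's case and -17.5 kcal/mol in the isopropyl member's: a difference of 1.3 kcal/mol, and the isopropyl member lies lower.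

On paper, the isopropyl member's reaction forwards and the acetyl member's backwards add up to an exchange, whose energy is the isopropyl member's reaction energy less the acetyl member's.

The step from B3LYP-D3(BJ)/def2-SVP to ωB97M-V/def2-TZVP changes the reaction energy of the acetyl member by -4.3 kcal/mol and that of the isopropyl member by -4.3 kcal/mol; the difference is -1.3 kcal/mol both times: unchanged to the tenth.

For this class the count runs over 319 pairs, which draw on 277 reactions: a pair's difference changes by a median of 0.6 kcal/mol, against 3.7 kcal/mol for a reaction energy alone, both as sizes; in eight pairs out of ten the change is 1.2 kcal/mol or less; a lower member is named at B3LYP-D3(BJ)/def2-SVP in 233 pairs; at ωB97M-V/def2-TZVP that member stays lower in 198, gives way in 1, and the call is too close in 34; the pairs counted for the class include this pair.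

For a pair of the class that was not counted, carry the difference at B3LYP-D3(BJ)/def2-SVP over unchanged; eight times out of ten the difference at ωB97M-V/def2-TZVP lies within 1.2 kcal/mol of that; the ranking is kept in 198 of 233 ranked pairs; one reaction energy alone shifts by 3.7 kcal/mol in the median, at least double the 0.6 kcal/mol of a difference; what is measured is the change of level, not the error of either level.

In this pair the difference is the same to the tenth at both settings, within the rule's 1.2 kcal/mol; the ranking is the same both times: the isopropyl member lies lower at B3LYP-D3(BJ)/def2-SVP and at ωB97M-V/def2-TZVP.

How often such an estimate holds was counted on some computed cases of the class; for further cases it may hold less often.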